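`C[C:10](=[CH:6][CH-:8][N+:1](C1CC1)=[CH2:2])[CH3:4]`

In the reactant, C2 is a methylene end, doubly bonded to N1, and N1 also carries a cyclopropyl group and C8. C4 is a methyl group on C10, and C10 bears a second methyl group and a double bond to C6. The reaction as drawn is `C[C:10](=[CH:6][CH-:8][N+:1](C1CC1)=[CH2:2])[CH3:4]>>C[C:10](/[CH:6]=[CH:8]\[N:1](C1CC1)[CH3:2])=[CH2:4]`.

The step drawn here, read from left to right, is a [1,6] shift of hydrogen from a methyl group, cis to the dipole on the far carbon of the vinyl group, to the methylene end of a vinyl azomethine ylide, giving an N-methyl-1-aminodiene.

What is the molecule on the left? It is neutral overall, with a formal plus charge on N1 and a formal minus charge on C8. C8 and C6 each carry one hydrogen, and they are joined by a single bond.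

What is the molecule on the right? It carries no formal charge. N1 is an amine nitrogen bearing the cyclopropyl group, C8 and a methyl group, which is C2 with its three hydrogens. C4 is now a methylene end on C10, with two hydrogens.

Which bonds differ between the two sides? H4-C2 is the new bond and H4-C4 is gone: H4 passes from C4 to C2. C4-C10 rises to a double bond. C6-C8 rises to a double bond, drawn cis, with N1 and C10 on one side of it. C10-C6 drops to a single bond. N1-C2 drops to a single bond.

Electronic energies in the gas phase are used throughout; both levels are run on one set of geometries, from B3LYP-D3(BJ)/def2-SVP; reaction energies are differences between the reactant and the product, each at its lowest located minimum.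

The reaction energy of this step is -21.8 kcal/mol at B3LYP-D3(BJ)/def2-SVP, -28.3 kcal/mol at ωB97M-V/def2-TZVP, a shift of -6.5 kcal/mol.

Within the class, over 127 counted steps, the shift has its median at -4.5 kcal/mol; -5.7 kcal/mol to -3.3 kcal/mol holds eight of ten; this step, one of those counted, lies under that span.

As to a further step of the class, take 4.5 kcal/mol off its reaction energy at B3LYP-D3(BJ)/def2-SVP to estimate the one at ωB97M-V/def2-TZVP, usually to within 1.2 kcal/mol (how far that span reaches from its median); it is the shift's spread that the margin measures: how near either level comes to the true value is another matter.

For this step the rule yields -21.8 kcal/mol less 4.5 kcal/mol, that is -26.3 kcal/mol; the value computed at ωB97M-V/def2-TZVP is -28.3 kcal/mol, a gap of 2.0 kcal/mol, outside the margin; the rule aside, 6.5 kcal/mol separates the value at B3LYP-D3(BJ)/def2-SVP from the value at ωB97M-V/def2-TZVP.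

How often such an estimate holds was counted on some computed cases of the class; for further cases it may hold less often.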